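`C/[N:3]=[N+:7](\C)[N-:2]C1CC1.FC(F)(F)[C:6]#[CH:1]`

The ring of atoms in which the bonds change counts five at the saddle point, N3, N7, N2, C6 and C1, and the reaction that assembles it is drawn as `C/[N:3]=[N+:7](\C)[N-:2]C1CC1.FC(F)(F)[C:6]#[CH:1]>>C[N:3]1[N:7](C)[N:2](C2CC2)[C:6](C(F)(F)F)=[CH:1]1`. As drawn, from left to right, this step is a 1,3-dipolar cycloaddition of an azimine to an alkyne.

The azimine `C/[N:3]=[N+:7](\C)[N-:2]C1CC1` brings a chain of three nitrogen atoms. N3 is one end of that chain, N7 its middle and N2 its other end. N3 and N7 are drawn with a double bond between them, N7 and N2 with a single bond; N7 bears the formal positive charge and N2 the formal negative charge. Each of the three nitrogen atoms carries one substituent: a methyl group on N3, a second methyl group on N7 and a cyclopropyl group on N2.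

The alkyne `[CH:1]#[C:6]C(F)(F)F` brings the other two atoms of the ring, C6 and C1, joined by a triple bond. C1 bears a hydrogen atom. C6 bears a trifluoromethyl group, whose three fluorine atoms stand on the carbon next to C6.

Two new bonds lead from these two molecules to the product `C[N:3]1[CH:1]=[C:6](C(F)(F)F)[N:2](C2CC2)[N:7]1C`. N3-C1 forms at one end of the nitrogen chain, and N2-C6 forms at the other end. The labels settle the orientation: the nitrogen that bears the cyclopropyl group is joined to the carbon that bears the trifluoromethyl group, and the nitrogen at the methyl-bearing end is joined to the carbon that bears the hydrogen atom. N3-N7 drops to a single bond, and C1-C6 drops to a double bond. N7-N2 is drawn as a single bond on both sides of the arrow. No bond is drawn as breaking.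

The product as drawn carries no formal charges, and each of its three nitrogen atoms has three single bonds. Read round the product, the sequence is N3 with its methyl group, N7 with its methyl group, N2 with its cyclopropyl group, C6 with its trifluoromethyl group, C1 with its hydrogen atom, and back to N3.

Energies are electronic, at B3LYP-D3(BJ)/def2-SVP in the gas phase, counted from the complex of the two partners; how far a bond has come means the share made of its change in Wiberg bond order between the path's two ends. 8.9 kcal/mol up to the saddle point, -53.9 kcal/mol from end to end of the path. The saddle point in numbers: N3-C1 2.07 Å (bond order 0.35) and N2-C6 2.32 Å (bond order 0.24). There the two forming bonds have come 27% of their way on the mean; in its class, 158 steps computed alike, the median is 30% and eight of ten lie between 28% and 32%: this step lies at the lower edge of that span, within a point of its end. Of these steps the half with a reaction energy of -51.5 kcal/mol or under has its saddle points at a median of 29%, the other half at 30%: within a point of each other: in this class the two halves do not part; this step is of the more downhill half. From class to class: of the 87 classes computed alike, the third whose median reaction energies are the most downhill (-107.9 kcal/mol to -31.5 kcal/mol) has its classes' saddle points at a median of 27%, the middle third 39%, the third at the uphill end (-9.5 kcal/mol to +39.7 kcal/mol) 51%; this step's class, at -51.5 kcal/mol, is of the first third; for related steps textbooks know this direction, the more downhill the earlier the saddle point, as the Hammond postulate. Eight of ten or more of the steps of this step's class keep within 2 points of its median; allow for as much on a next step of the class.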